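`C[C:1]1(C)[C:6](=O)[CH2:4][C@@H:5]1N`

The bonds change in the four-membered carbon ring of the reactant, made up of C1, C6, C4 and C5, in `C[C:1]1(C)[C:6](=O)[CH2:4][C@@H:5]1N>>C[C:1](C)=[CH:5]N.O=[C:6]=[CH2:4]`. Sorted by what happens to the bonds, this step stands with steps that start from one molecule, from two public data sets, recomputed at one level, in which likewise two carbon-carbon bonds break and two carbon-carbon single bonds become double bonds. Of a structure only the changing bonds, and which of them have an atom in common, decide on membership; 10 non-hydrogen atoms is the largest member's size.

The reactant, `C[C:1]1(C)[C:6](=O)[CH2:4][C@@H:5]1N`, is a cyclobutanone that carries an amino group. C6 is the carbonyl carbon, double-bonded to oxygen and joined to C1 and C4. C1 is a quaternary carbon with two methyl groups, joined to C6 and C5. C4 is a methylene carbon between C6 and C5. C5 bears one hydrogen and the amino group, and it is the one stereocentre of the molecule as drawn.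

The changes fall on all four sides of the ring. C1-C6 breaks and C4-C5 breaks, the two opposite sides. C1-C5 rises to a double bond, and C4-C6 rises to a double bond. At the saddle point the reacting atoms form a ring of four atoms.

Two molecules come from the one. The first, `C[C:1](C)=[CH:5]N`, is an enamine whose new double bond joins C1, now bearing its two methyl groups alone, to C5, bearing the hydrogen and the amino group. The second, `[CH2:4]=[C:6]=O`, is ketene, with C4 as a methylene end and C6 double-bonded to both C4 and oxygen.

Measured from the minimum at the reactant end of the path, the two barriers share one level, B3LYP-D3(BJ)/def2-SVP, which also gave geometries and harmonic frequencies; the gas counts as ideal, 1 atm, 298.15 K; in this class one molecule passes through the saddle point. Three terms lead from the electronic barrier to the free energy of activation: zero-point energy, thermal enthalpy, and minus the temperature times the entropy, each as a change. This step has an electronic barrier of 31.5 kcal/mol; in free energy it stands at 29.8 kcal/mol: a correction of -1.7 kcal/mol. Four in five of 63 counted steps of the class show a correction from -5.0 kcal/mol to -1.7 kcal/mol, median -3.3 kcal/mol; this step's correction lies at the upper end of that range. The rule to carry over: electronic barrier less 3.3 kcal/mol gives the barrier in free energy, within 1.7 kcal/mol for at least four in five counted steps. Here: 28.2 kcal/mol with the median correction, 29.8 kcal/mol by the calculation: 1.6 kcal/mol apart, inside the margin. On the same geometries the more reliable ωB97M-V/def2-TZVP gives this step an electronic barrier of 38.7 kcal/mol.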